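I start with the drawing: `C[C:6]#[N+:5][CH2-:3].C[C:2]#[C:7]c1ccc(F)cc1>>C[C:6]1=[N:5][CH2:3][C:7](c2ccc(F)cc2)=[C:2]1C`. C3 is a bare methylene end with two hydrogens on it, and it is bonded to the positive N5. C6 is also bonded to N5, and it carries a methyl group. On the alkyne, C2 carries a methyl group and C7 carries the fluorophenyl ring. C3-C7 and C6-C2 are the two new bonds. C2-C7 and N5-C6 are drawn triple on the left and double on the right. The product holds a five-membered ring. The step drawn here, read from left to right, is a 1,3-dipolar cycloaddition of a nitrile ylide to an alkyne.

What can the structures alone suggest? The forecaster reasoned that this ylide was among the most reactive of dipoles. It reasoned that the bare methylene end would be strongly nucleophilic. The forecaster expected the aryl ring to make C7 the better electrophilic site of the alkyne, which is probably mistaken, as an aryl ring usually favours nucleophilic attack at the far carbon, here C2. On the forecaster's premise, C3 should attach at C7, and C2 should then close onto C6. The forecaster reasoned that this pairing would keep the transition state low in energy. The forecaster reasoned that the step would trade two pi bonds for two new carbon-carbon sigma bonds. It expected a strongly downhill step. The instability of the ylide should add to the release.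

Now I need an energy. What follows is electronic energy at ωB97M-V/def2-TZVP on geometries from B3LYP-D3(BJ)/def2-SVP in the gas phase wherever nothing else is named, with each barrier counted from the separated molecules. I go to the barrier next. The calculation gives a barrier of 10.0 kcal/mol in electronic energy above the separated molecules at ωB97M-V/def2-TZVP//B3LYP-D3(BJ)/def2-SVP in the gas phase. The blind forecast of 11.0 kcal/mol for the barrier in electronic energy above the separated molecules at ωB97M-V/def2-TZVP//B3LYP-D3(BJ)/def2-SVP in the gas phase was 1.0 kcal/mol too high, which counts as a hit.

How much does the method matter? I keep the geometries and change the method. The barrier in electronic energy above the separated molecules in the gas phase, always with the saddle point and the minima on both sides as optimised at B3LYP-D3(BJ)/def2-SVP, comes to 7.0 kcal/mol at B3LYP-D3(BJ)/def2-SVP, 5.6 kcal/mol at B3LYP-D3(BJ)/6-31G(d), 5.9 kcal/mol at PBE0-D3(BJ)/def2-SVP, 10.0 kcal/mol at ωB97X-D/6-311+G(d,p) and 10.0 kcal/mol at ωB97M-V/def2-TZVP. I take the shifts one at a time. Set against B3LYP-D3(BJ)/def2-SVP, B3LYP-D3(BJ)/6-31G(d)//B3LYP-D3(BJ)/def2-SVP lowers the barrier, counted from the separated molecules, by 1.4 kcal/mol, both in electronic energy in the gas phase. Next, set against B3LYP-D3(BJ)/def2-SVP, PBE0-D3(BJ)/def2-SVP//B3LYP-D3(BJ)/def2-SVP lowers the barrier, counted from the separated molecules, by 1.1 kcal/mol, both in electronic energy in the gas phase. Then set against B3LYP-D3(BJ)/def2-SVP, ωB97X-D/6-311+G(d,p)//B3LYP-D3(BJ)/def2-SVP raises the barrier, counted from the separated molecules, by 3.0 kcal/mol, both in electronic energy in the gas phase.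

Now I follow the step to its end. The path closes with a -90.5 kcal/mol reaction energy in electronic energy between the minima at the two ends of the path at ωB97M-V/def2-TZVP//B3LYP-D3(BJ)/def2-SVP in the gas phase. Its geometry level gives a -84.9 kcal/mol reaction energy in electronic energy between the minima at the two ends of the path at B3LYP-D3(BJ)/def2-SVP in the gas phase. I also note a -94.9 kcal/mol reaction energy in electronic energy between the separate, relaxed molecules of the two sides at ωB97M-V/def2-TZVP//B3LYP-D3(BJ)/def2-SVP in the gas phase. The blind forecast of -72.0 kcal/mol for the reaction energy in electronic energy between the separate, relaxed molecules of the two sides at ωB97M-V/def2-TZVP//B3LYP-D3(BJ)/def2-SVP in the gas phase was 22.9 kcal/mol too high.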